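Begin at the reactant end of the path, before any bond has started to change. What do you have in front of you? The amide `C[C:6](=[O:3])[N:2](c1ccccc1)[SiH3:1]`. And at the other end of the path? The silyl imidate `C/[C:6]([O:3][SiH3:1])=[N:2]\c1ccccc1`. The step drawn here, read from left to right, is a 1,3-shift of a silyl group from nitrogen to oxygen.

Now read the labels with me, atom by atom, in the reactant. N2 has three neighbours: the silicon Si1, a phenyl ring attached directly through one of its carbons, and the carbonyl carbon C6. Si1 carries three hydrogens, and N2 is its fourth neighbour. C6 also has three neighbours: N2, a methyl group and O3, the carbonyl oxygen, drawn with a double bond to C6. What sits on O3? Nothing beyond C6, and in the reactant O3 has no bond to silicon. Follow the chain and you get silicon, nitrogen, carbon, oxygen: Si1 on N2, N2 on C6, C6 on O3.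

What has to happen to reach the other end? Si1-O3 forms, a new bond between the silicon and the carbonyl oxygen. Si1-N2 breaks, and the nitrogen loses its silyl group. That makes one bond formed and one bond broken, both at Si1.

Does the drawing change anywhere else? Yes, along the two bonds at the middle carbon. N2-C6 rises to a double bond. C6-O3 drops to a single bond.

Which groups stay where they are? The methyl group stays on C6, and the phenyl ring stays on N2. The silyl group keeps its three hydrogens, with O3 now as the fourth neighbour of Si1. Count the neighbours again in the product. O3 has two, Si1 and C6. N2 has two, the phenyl ring and C6. C6 has three: the methyl group, O3 and N2. C6 carries no hydrogen at either end of the path.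

So four labelled atoms take part: Si1, N2, O3 and C6. How far have Si1-O3 and Si1-N2 come at the saddle point?

A bond's progress is the share made of its change in Wiberg bond order from end to end of the path; the energies, electronic, in the gas phase, at B3LYP-D3(BJ)/def2-SVP, count from the minimum at the reactant end of the path. The barrier comes to 12.4 kcal/mol, the reaction energy to +3.0 kcal/mol. At the saddle point Si1-O3 measures 1.94 Å (bond order 0.45) and Si1-N2 measures 2.03 Å (bond order 0.46). At the saddle point the two forming and breaking bonds have come 52% of their way on the mean; its class, 162 steps computed alike, has a median of 52%, with eight of ten from 48% to 54%: this step lies inside that span. These steps split at their median reaction energy, +4.6 kcal/mol: the less uphill half has its saddle points at a median of 50%, the other half at 53%: 3 points apart, the less uphill half the less far along, but step by step the tie is weak (a correlation of +0.47 between reaction energy and progress; under +0.50): in this class the two halves do not part clearly; this step is of the less uphill half. Its class beside two others computed alike, in the order of their median reaction energies; each gives that median and the median of how far the bonds have come at the saddle points: a 1,3-dipolar cycloaddition of a carbonyl oxide to an alkene, 105 steps: -52.4 kcal/mol, 21%; a [4+2] cycloaddition of an alpha-oxoketene with a carbonyl compound to a 1,3-dioxin-4-one, 179 steps: -23.6 kcal/mol, 23%; this step's class, 162 steps: +4.6 kcal/mol, 52%. Eight of ten or more of the steps of this step's class keep within 4 points of its median; allow for as much on a next step of the class.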